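I start with the ring of atoms in which the bonds change. Here is the step as drawn: `FC(F)(F)c1ccc([C@@H:7]([CH:2]=[CH2:5])[O:4][C:8](C(Cl)(Cl)Cl)=[NH:6])cc1>>FC(F)(F)c1ccc(/[CH:7]=[CH:2]/[CH2:5][NH:6][C:8](C(Cl)(Cl)Cl)=[O:4])cc1`. I walk round the ring: O4, C7, C2, C5, N6, C8, and back to O4. Six atoms. At the saddle point the calculation has them in a chair.

Now the bonds, one at a time. N6-C5 forms. O4-C7 breaks. C8-O4 rises to a double bond. N6-C8 drops to a single bond. C7-C2 rises to a double bond. C2-C5 drops to a single bond. I check the substituents. C7 keeps the benzene ring with its trifluoromethyl group. C8 keeps the trichloromethyl group. C7 is a stereocentre in the reactant. The product has no stereocentre, and its double bond is drawn trans.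

As drawn, from left to right, this step is a [3,3]-sigmatropic rearrangement of an allylic imidate to an amide (the Overman type).

So I know what moves. What I do not know is the height of the climb. How high is it? And what do I mean by the barrier of this one saddle point? Does the number stay put when the geometries stay and the level changes?

I fix my terms now: barriers are counted from the reactant at its lowest located minimum; unless something else is named they are given in electronic energy, in the gas phase, at ωB97M-V/def2-TZVP//B3LYP-D3(BJ)/def2-SVP. On those terms the saddle point stands at a barrier of 34.3 kcal/mol in electronic energy above the reactant at its lowest located minimum at ωB97M-V/def2-TZVP//B3LYP-D3(BJ)/def2-SVP in the gas phase.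

Now the level of theory. Keeping the structures of the saddle point and of the minima on both sides as B3LYP-D3(BJ)/def2-SVP gave them, the barrier in electronic energy above the reactant at its lowest located minimum in the gas phase is 27.4 kcal/mol at B3LYP-D3(BJ)/def2-SVP, 35.6 kcal/mol at M06-2X/6-311+G(d,p), 31.8 kcal/mol at PBE0-D3(BJ)/def2-SVP, 30.1 kcal/mol at PBE0-D3(BJ)/def2-TZVP and 34.3 kcal/mol at ωB97M-V/def2-TZVP.

I take the shifts one by one, each against the level that built the geometries. Set against B3LYP-D3(BJ)/def2-SVP, M06-2X/6-311+G(d,p)//B3LYP-D3(BJ)/def2-SVP raises the barrier, counted from the reactant at its lowest located minimum, by 8.2 kcal/mol, both in electronic energy in the gas phase. I keep that reference for the next one. Set against B3LYP-D3(BJ)/def2-SVP, PBE0-D3(BJ)/def2-SVP//B3LYP-D3(BJ)/def2-SVP raises the barrier, counted from the reactant at its lowest located minimum, by 4.4 kcal/mol, both in electronic energy in the gas phase. And once more. Set against B3LYP-D3(BJ)/def2-SVP, PBE0-D3(BJ)/def2-TZVP//B3LYP-D3(BJ)/def2-SVP raises the barrier, counted from the reactant at its lowest located minimum, by 2.7 kcal/mol, both in electronic energy in the gas phase.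

That leaves one question. Where does the step lead?

The step has a reaction energy in electronic energy between the minima at the two ends of the path at B3LYP-D3(BJ)/def2-SVP in the gas phase that comes to -23.9 kcal/mol.

It also has a reaction energy in electronic energy between the minima at the two ends of the path at ωB97M-V/def2-TZVP//B3LYP-D3(BJ)/def2-SVP in the gas phase that comes to -19.3 kcal/mol.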